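`C=C/[CH:7]=[N+:8](\C)[CH2-:1].C[C:9]#[C:3]CC#N`

What happens to the barrier of this ring closure when the group on C3 is changed from cyanomethyl to 2-furyl?

Let us begin with the drawing: `C=C/[CH:7]=[N+:8](\C)[CH2-:1].C[C:9]#[C:3]CC#N>>C=C[C@@H:7]1[N:8](C)[CH2:1][C:9](C)=[C:3]1CC#N`. One partner is `C=C/[CH:7]=[N+:8](\C)[CH2-:1]`. In it C7 carries a vinyl group and is double-bonded to N8, N8 carries a methyl group, and C1 is a bare methylene end. The other partner is `C[C:9]#[C:3]CC#N`, where C3 and C9 are the two carbons of the triple bond, C9 bears a methyl group and C3 bears the cyanomethyl group. The second member has `C[C:9]#[C:3]c1ccco1` in its place, with the 2-furyl group on C3. The varied group thus sits directly on an atom that gains a bond. C7-C3 and C1-C9 are the two new bonds, and they close a ring of five atoms.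

From these structures alone, what might one look for? The forecaster assumed that the barrier would depend chiefly on how low the empty orbital of the alkyne lay. The forecaster reasoned that a furyl ring joined directly to C3 would be conjugated with the triple bond and would lower that orbital. It thought that the conjugated alkyne might be somewhat stabilised at the start, and it judged that cost to be outweighed. The forecaster pictured the cyanomethyl group as insulated by a saturated carbon. It expected only a weak inductive pull from the cyano group. The forecaster concluded that the 2-furyl member would have the lower barrier, and it guessed a definite gap between the two.

Unless something else is named, barriers are counted from the separated molecules and given in electronic energy, in the gas phase, at ωB97M-V/def2-TZVP//B3LYP-D3(BJ)/def2-SVP. The blind forecast that the 2-furyl member would have the lower barrier does not hold: the barrier in electronic energy above the separated molecules at ωB97M-V/def2-TZVP//B3LYP-D3(BJ)/def2-SVP in the gas phase for the 2-furyl member, 1.0 kcal/mol, is higher than that for the cyanomethyl member, -1.2 kcal/mol. The blind forecast of 2.0 kcal/mol for the gap by which the 2-furyl member would lie below the other, both barriers taken in electronic energy above the separated molecules at ωB97M-V/def2-TZVP//B3LYP-D3(BJ)/def2-SVP in the gas phase, came out 4.2 kcal/mol too large. Going from one member to the other, the barrier in electronic energy above the separated molecules at ωB97M-V/def2-TZVP//B3LYP-D3(BJ)/def2-SVP in the gas phase of the 2-furyl member lies 2.2 kcal/mol above that of the cyanomethyl member.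

Now look inside each transition state. The varied group sits on C3. The bond to ask about now is C7-C3, and C7-C3 at the transition state of the cyanomethyl member, 2.55 Å, is shorter than that bond at the transition state of the 2-furyl member, 2.76 Å. At the methyl-bearing end of the alkyne, C1-C9 at the transition state of the cyanomethyl member, 2.36 Å, is longer than that bond at the transition state of the 2-furyl member, 2.31 Å.

How far have the bonds come, and how evenly? Bond orders are Wiberg bond orders in the IAO basis, at B3LYP-D3(BJ)/def2-SVP. The mean share of their change in bond order that the two forming bonds have made at the transition state of the cyanomethyl member, 21%, and that at the transition state of the 2-furyl member, 18%, are about the same. The synchronicity at the transition state of the 2-furyl member, 0.61, is smaller than that at the transition state of the cyanomethyl member, 0.85. The transition state is early in both members.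

Where does the step end? The reaction energy in electronic energy between the separate, relaxed molecules of the two sides at ωB97M-V/def2-TZVP//B3LYP-D3(BJ)/def2-SVP in the gas phase for the cyanomethyl member, -85.6 kcal/mol, is lower than that for the 2-furyl member, -83.9 kcal/mol.

Does the barrier go along with the C7-C3 distance at the transition state?

In this pair the lower barrier in electronic energy above the separated molecules at ωB97M-V/def2-TZVP//B3LYP-D3(BJ)/def2-SVP in the gas phase goes with the shorter C7-C3 distance at the transition state.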